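Which bonds have to be made and broken, named by their atom labels, to get from the left side to the right side of `CO[C:7](=[O:4])[N-:1][N+:5]#[C:2]c1ccc(F)cc1>>CO[c:7]1[o:4][c:2](-c2ccc(F)cc2)[n:5][n:1]1`, and what does each side hold? As drawn, from left to right, this step is a ring closure of an N-acyl nitrile imine to a 1,3,4-oxadiazole. The ring closes through the carbonyl oxygen of the alkoxycarbonyl group on nitrogen, not through that group's alkoxy oxygen. The one new bond is C2-O4, and no atom loses its link to a partner. The left side is one open-chain molecule with two formal charges: N1 bears the negative charge and N5 the positive one. N5 is joined to N1 and, by a triple bond, to C2, and C2 carries a para-fluorophenyl group. On N1 sits C7, the carbonyl carbon of a methoxycarbonyl group, double-bonded to O4 and single-bonded to the methoxy oxygen. The right side is a neutral molecule with a five-membered ring of two nitrogens, two carbons and one oxygen. In that ring O4 links C2 and C7, and N1 is bonded to N5. Written with localised double bonds, C2-N5 drops to a double bond from the triple bond of the left side. N1-C7 rises to a double bond. C7-O4 drops to a single bond. The geometries come from B3LYP-D3(BJ)/def2-SVP and stay the same at both levels; a reaction energy is the difference between the reactant and the product, each at its lowest located minimum; the energies are electronic, in the gas phase. The reaction energy of this step is -21.5 kcal/mol at B3LYP/def2-SVP, -22.5 kcal/mol at B3LYP-D3(BJ)/def2-SVP; that is a shift of -1.0 kcal/mol. In this class, with 134 steps counted, shifts run from -1.0 kcal/mol to -0.5 kcal/mol in eight cases of ten, with a median of -0.9 kcal/mol; this step, one of those counted, lies at the lower end of that span. Given a further step of the class, the estimate of the reaction energy at B3LYP-D3(BJ)/def2-SVP is the value at B3LYP/def2-SVP less 0.9 kcal/mol; 0.4 kcal/mol is the margin, that span's farthest reach from its median; it is the shift's spread that the margin measures: how near either level comes to the true value is another matter. Worked on this step, -21.5 kcal/mol less 0.9 kcal/mol makes -22.4 kcal/mol; the calculation at B3LYP-D3(BJ)/def2-SVP has -22.5 kcal/mol; the difference, 0.1 kcal/mol, is inside the margin. B3LYP-D3(BJ)/def2-SVP puts this step's reaction energy too high: on the same geometries ωB97M-V/def2-TZVP gives -31.2 kcal/mol.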